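`C[C:1](N)=[O:7].C[O:4][CH2:2]C`

Which of the bonds O4-C1, C2-O7, C2-O4 and C1-O7 are made, broken or changed in `C[C:1](N)=[O:7].C[O:4][CH2:2]C>>C[O:4][C:1](C)(N)[O:7][CH2:2]C`? What changes in this step is this: two carbon-oxygen bonds form, a carbon-oxygen bond breaks and a carbon-oxygen double bond becomes a single bond; the class of this step holds steps that start from two molecules, taken from a public data set and computed anew, that share one pattern of such changes with it. Membership goes by the changing bonds and by which of them share an atom, not by what else the molecules bear; the largest member has 10 non-hydrogen atoms.

What are the two molecules? One is acetamide: C1 is its carbonyl carbon, bearing a methyl group and an amino group, and O7 is the oxygen double-bonded to C1. The other is ethyl methyl ether: O4 is its oxygen, bearing a methyl group and the methylene carbon C2, and C2 bears a methyl group of its own.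

Which atoms change partners? O4 takes up C1: O4-C1 forms. C2 parts from O4: C2-O4 breaks. C2 joins O7: C2-O7 forms. C1-O7 drops to a single bond. At the saddle point the reacting atoms O4, C1, O7 and C2 form a ring of four atoms.

What is new in the product? C1 now bears four single-bonded groups: the methyl group, the amino group, a methoxy group through O4 and an ethoxy group through O7.

Electronic energies in the gas phase, barriers from the separated molecules; both levels on geometries from B3LYP-D3(BJ)/def2-SVP.

-6.7 kcal/mol: by so much this step's barrier moves from B3LYP/def2-SVP, 78.6 kcal/mol, to B3LYP-D3(BJ)/def2-SVP, 71.9 kcal/mol. Over 102 steps of the class, computed alike, that change has a median of -4.5 kcal/mol; its middle eight tenths run from -6.0 kcal/mol to -3.7 kcal/mol: this step lies under the lower end of that span. For a next step computed alike expect the barrier at B3LYP-D3(BJ)/def2-SVP within 1.5 kcal/mol of its barrier at B3LYP/def2-SVP plus the class's median: of the steps counted, eight of ten or more bear that out. If nothing is added, this step's barrier at B3LYP/def2-SVP is 6.7 kcal/mol off the one at B3LYP-D3(BJ)/def2-SVP; once the median is added the distance is 2.2 kcal/mol (the sum: 74.1 kcal/mol): outside the allowance. This step is itself among the 102 steps counted.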